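We begin with what the forecaster had on the board: the two structures, the bonds that change, the level, the medium and the question. It had no number of the calculation, no energy and no length. Here is the step as drawn: `CCC/[CH:3]=[CH:8]/[O:2][CH2:4][C:6]#[CH:1]>>CCC[C@H:3]([CH:1]=[C:6]=[CH2:4])[CH:8]=[O:2]`.

As drawn, from left to right, this step is a propargyl Claisen-type [3,3]-sigmatropic rearrangement to an allene.

Let us read the left side together. A propyl chain stands on C3, C3 is double-bonded to C8, and C8 carries O2. O2 is joined to the methylene carbon C4, C4 is bonded to C6, and C6 is triple-bonded to the terminal carbon C1. On the right side, C3 carries the propyl chain, the aldehyde carbon C8 and C1, the end of an allene. C3-C1 forms and O2-C4 breaks. C8-O2 rises to a double bond, C3-C8 drops to a single bond, C4-C6 rises to a double bond, and C6-C1 drops to a double bond. Counting along the chain from C3 to C1 gives six atoms, so the reacting atoms form a ring of six.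

The forecaster reasoned that the triple bond would make the migrating end linear. It argued that the cyclic transition state could then not relax completely, and it thought that turning an alkyne pi bond into a cumulated double bond would cost something too. The forecaster expected these penalties to push the barrier somewhat above that of a comparable ether with a plain double bond there. It assumed a strong driving force. The forecaster reasoned that a weak carbon-oxygen single bond would be exchanged for a carbonyl double bond. It judged bond breaking and bond making to be roughly balanced, and it concluded that the transition state would be central. It expected a stretched O2-C4 and a C3-C1 that would still be long. The forecaster reasoned that carbon-carbon bonds would form over a longer reach than carbon-oxygen bonds break.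

Now we turn to the calculation. It locates a saddle point with a single imaginary frequency of 514i cm-1, and the path runs in one stage.

We take the bond that goes. The optimised structure has O2-C4 at 1.41 Å at the reactant end of the path. Next along the path comes O2-C4 at 1.76 Å at the transition state. The forecast of 1.97 Å for O2-C4 is 0.21 Å longer than the calculated value.

Now the new bond, seen from its finished form: the computed structure has C3-C1 at 1.52 Å at the product end of the path. Back on the path we come to C3-C1 at 2.16 Å at the transition state. As to that distance, the forecast of 2.25 Å for C3-C1 is 0.09 Å longer than the calculated value and counts as a hit.

Two more kinds of number now enter. The charges are IAO charges and the bond orders are of Wiberg's kind, in the IAO basis, at B3LYP-D3(BJ)/def2-SVP. We set each charge beside its starting value. At the oxygen the computed charges are -0.33 e on O2 at the reactant end of the path and -0.39 e on O2 at the transition state. At the methylene carbon we find -0.05 e on C4 at the reactant end of the path and -0.11 e on C4 at the transition state. At the alkene end the calculation has -0.19 e on C3 at the reactant end of the path and -0.15 e on C3 at the transition state. At the alkyne end stand -0.21 e on C1 at the reactant end of the path and -0.17 e on C1 at the transition state.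

How far have the bonds come at the saddle point? The transition state has a C3-C1 bond order of 0.35 and an O2-C4 bond order of 0.55. Around the ring stand a C8-O2 bond order of 1.34 and a C3-C8 bond order of 1.47. On the alkyne side we find a C4-C6 bond order of 1.34 and a C6-C1 bond order of 2.43. In the motion across the saddle, C3-C1 makes up 36% of the stretching of the two forming and breaking bonds in the imaginary mode, and O2-C4 makes up 64% of the stretching of the two forming and breaking bonds in the imaginary mode. C3-C1 has made 36% of its change in bond order at the transition state, and O2-C4 has made 42% of its change in bond order. On average the two forming and breaking bonds stand at 39% of their change in bond order, and the calculation adds a synchronicity of 0.91 at the transition state. On the place of the saddle point along the path, the blind forecast that the transition state would be central does not hold: the transition state is early.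

We come to the energies. The level is ωB97X-D/def2-TZVP//B3LYP-D3(BJ)/def2-SVP in the gas phase and the energies are given in electronic energy, unless something else is named; a barrier is counted from the reactant at its lowest located minimum. Between the two ends the calculation has a reaction energy of -23.9 kcal/mol in electronic energy between the separate, relaxed molecules of the two sides at ωB97X-D/def2-TZVP//B3LYP-D3(BJ)/def2-SVP in the gas phase.

Does a continuum around the molecule move the climb? Going from the gas phase to the SMD (solvation model based on density) continuum model of acetonitrile at B3LYP-D3(BJ)/def2-SVP, in electronic energy, moves the barrier, counted from the reactant at its lowest located minimum, by 0.2 kcal/mol, which counts as about the same. Going from the gas phase to the SMD (solvation model based on density) continuum model of toluene at B3LYP-D3(BJ)/def2-SVP, in electronic energy, moves the barrier, counted from the reactant at its lowest located minimum, by 0.4 kcal/mol, which counts as about the same.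

Now the height of the barrier itself. With the saddle point and the minima on both sides kept as optimised at B3LYP-D3(BJ)/def2-SVP, the barrier in electronic energy above the reactant at its lowest located minimum in the gas phase comes to 26.8 kcal/mol at B3LYP-D3(BJ)/def2-SVP, 25.8 kcal/mol at B3LYP-D3(BJ)/def2-TZVP, 27.0 kcal/mol at PBE0-D3(BJ)/def2-TZVP, 32.5 kcal/mol at ωB97X-D/def2-SVP and 31.7 kcal/mol at ωB97X-D/def2-TZVP. The blind forecast of 29.0 kcal/mol for the barrier in electronic energy above the reactant at its lowest located minimum at ωB97X-D/def2-TZVP//B3LYP-D3(BJ)/def2-SVP in the gas phase lies 2.7 kcal/mol under the calculated value.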